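Can you take me through this step from its structures, atom by atom?

Gladly: read the groups on the reacting atoms straight off the drawing, `C[O:5][C:8][CH2:9]c1ccncc1>>C[O:5]/[CH:8]=[CH:9]/c1ccncc1`. As drawn, from left to right, this step is a 1,2-shift of hydrogen in a singlet carbene.

Take C8 on the left-hand side. It is the carbene carbon, and the drawing gives it two neighbours and no hydrogen: O5 on one side and C9 on the other. O5 carries a methyl group, and the two of them form a methoxy group on C8. C9 is the carbon next door, and it bears four groups: C8, H9, a second hydrogen with no label, and a pyridine ring. That ring has six atoms, five carbons and one nitrogen, and its link to the chain runs through the carbon opposite the nitrogen. The whole molecule carries no formal charge as drawn.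

Now the changes. The hydrogen that moves is H9, and it moves between the two neighbouring carbons. H9-C9 breaks and H9-C8 forms. Every heavy atom keeps its place in the drawn skeleton: the methyl group stays on O5, O5 stays on C8, and the ring stays on C9. The unnamed hydrogen stays on C9 as well.

In the product, C9-C8 is a double bond. C8 now bears O5 and the former H9, C9 bears the ring and the unnamed hydrogen, and the drawing places the methoxy group and the ring on opposite sides of that double bond.

In this class one molecule passes through the saddle point; level, geometries and harmonic frequencies: B3LYP-D3(BJ)/def2-SVP, gas phase; both barriers count from the reactant at its lowest located minimum. Vibrations keep half a quantum each even at absolute zero: the zero-point energy; its change on the way to the saddle point goes into the barrier. In electronic energy 19.1 kcal/mol, with zero-point energy 17.2 kcal/mol: this reaction's correction comes to -1.9 kcal/mol. Over 117 counted reactions of the class: a median of -2.0 kcal/mol, -2.6 kcal/mol to -1.6 kcal/mol for four in five. Among these reactions a correction of -2.0 kcal/mol brought the electronic barrier to the one with zero-point energy, within a margin of 0.6 kcal/mol, in at least four cases in five. For this reaction the median correction gives 17.1 kcal/mol, the computed barrier 17.2 kcal/mol: a gap of 0.1 kcal/mol, inside the margin.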